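The reacting atoms of `N[C:3](=O)[CH2:2][C:1](=O)[O:9]O>>O=[C:1]=[CH2:2].N[C:3](=O)[O:9]O` lie along one open chain: the carbonyl carbon C3 bears an amino group, the methylene carbon C2 joins C3 to a second carbonyl carbon, C1, and C1 bears the peroxide oxygen O9.

This step is classed by the bonds that change in it: a carbon-oxygen bond forms, a carbon-carbon bond breaks, a carbon-oxygen bond breaks and a carbon-carbon single bond becomes a double bond; the other members are steps that start from one molecule, taken from two public data sets and computed anew, that share this pattern. Of a structure only the changing bonds, and which of them have an atom in common, decide on membership; 10 non-hydrogen atoms is the largest member's size.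

What stands on these atoms beyond the bonds of that pattern? The reactant `N[C:3](=O)[CH2:2][C:1](=O)[O:9]O` is an amide at one end and a peroxy acid at the other. C1 and C3 each carry a doubly bonded oxygen, C2 carries two hydrogens, and O9 is bonded to C1 and to a hydroxyl oxygen.

Which bonds change between the labelled atoms? C3-O9 forms, joining the amide carbon to the peroxide oxygen. C2-C3 breaks and C1-O9 breaks, and C2-C1 rises to a double bond. At the saddle point C1, C2, C3 and O9 make up a ring of four atoms.

What is new in the products? The one molecule has become two: the ketene `[CH2:2]=[C:1]=O`, in which C1 is bonded to its oxygen and to C2 alone, and `N[C:3](=O)[O:9]O`, in which C3 bears O9 where C2 stood.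

Both barriers count from the minimum at the reactant end of the path, at B3LYP-D3(BJ)/def2-SVP in the gas phase, with geometries and harmonic frequencies of that level; in this class one molecule passes through the saddle point. Zero-point energy is what a molecule's vibrations keep at absolute zero; a barrier takes in its change from starting point to saddle point.

This step's barrier is 73.7 kcal/mol in electronic energy and 70.0 kcal/mol with zero-point energy: a correction of -3.7 kcal/mol. Among 325 steps of this class the correction runs from -4.3 kcal/mol to -2.0 kcal/mol in four cases of five, with -3.1 kcal/mol as its median; the step told here lies inside that range.

On a further step of the class take 3.1 kcal/mol off the electronic barrier and keep a margin of 1.2 kcal/mol: that held in at least four of five counted steps. What the median correction gives here, 70.6 kcal/mol, misses the computed 70.0 kcal/mol by 0.6 kcal/mol: inside the margin.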